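The structures of `C/[CH:1]=[CH:6]\[CH:9]=[CH2:4].COC(OC)[CH:3]=[O:7]>>COC(OC)[C@@H:3]1[CH2:4][CH:9]=[CH:6][C@H:1](C)[O:7]1` put a methyl group on C1, one end of the diene, while C4 at the other end is a bare methylene. C3 is the aldehyde carbon and bears the dimethoxymethyl group, and O7 is the aldehyde oxygen. The step drawn here, read from left to right, is a hetero-Diels-Alder reaction of a diene with a heterodienophile. C4-C3 forms and C1-O7 forms, which closes the six-membered ring of the product. C9-C6 rises to a double bond, while C4-C9, C6-C1 and C3-O7 each drop to a single bond.

The forecaster reasoned that the dimethoxymethyl group would pull electron density inductively from C3. The aldehyde would still lack a strongly conjugating group, so its activation should stay limited. The methyl group on C1 should raise the electron density of the diene a little. The forecaster thought that the cis methyl terminus would add some resistance to reaching the reactive conformation and to forming the bond at C1. The forecaster reasoned that sigma bonds in place of pi bonds would make the step release energy. It argued that a carbon-oxygen sigma bond gained from a carbonyl would release less than an all-carbon cycloaddition.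

Unless the sentence names something else, read every energy as electronic energy at ωB97M-V/def2-TZVP on geometries from B3LYP-D3(BJ)/def2-SVP in the gas phase and every barrier as measured from the separated molecules. The exo transition state, whose reacting atoms form a ring of six atoms, has a barrier of 26.5 kcal/mol in electronic energy above the separated molecules at ωB97M-V/def2-TZVP//B3LYP-D3(BJ)/def2-SVP in the gas phase. Concerning the barrier, the blind forecast of 26.0 kcal/mol for the barrier in electronic energy above the separated molecules at ωB97M-V/def2-TZVP//B3LYP-D3(BJ)/def2-SVP in the gas phase was 0.5 kcal/mol too low, which counts as a hit. Zero-point energy enters next, and the calculation has a barrier of 28.6 kcal/mol in electronic energy with zero-point energy above the separated molecules at ωB97M-V/def2-TZVP//B3LYP-D3(BJ)/def2-SVP in the gas phase. Enthalpy is the following kind, with a barrier of 27.6 kcal/mol in enthalpy above the separated molecules at ωB97M-V/def2-TZVP//B3LYP-D3(BJ)/def2-SVP in the gas phase. Harmonic free energy brings a barrier of 42.2 kcal/mol in free energy (harmonic, 1 atm) above the separated molecules at ωB97M-V/def2-TZVP//B3LYP-D3(BJ)/def2-SVP in the gas phase. The treatment of low modes after Grimme places each vibration's entropy between that of a harmonic oscillator and that of a free rotor, the closer to the rotor the softer the vibration, and it leaves zero-point energy and enthalpy harmonic. With that treatment the saddle point has a barrier of 42.9 kcal/mol in free energy (low modes after Grimme, 1 atm) above the separated molecules at ωB97M-V/def2-TZVP//B3LYP-D3(BJ)/def2-SVP in the gas phase. The standard state is the remaining choice. The harmonic treatment then gives a barrier of 40.3 kcal/mol in free energy (harmonic, 1 M) above the separated molecules at ωB97M-V/def2-TZVP//B3LYP-D3(BJ)/def2-SVP in the gas phase. The Grimme treatment gives a barrier of 41.0 kcal/mol in free energy (low modes after Grimme, 1 M) above the separated molecules at ωB97M-V/def2-TZVP//B3LYP-D3(BJ)/def2-SVP in the gas phase.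

The step leads on to the product. The path shows a reaction energy of -31.1 kcal/mol in electronic energy between the minima at the two ends of the path at ωB97M-V/def2-TZVP//B3LYP-D3(BJ)/def2-SVP in the gas phase. The same path shows a reaction energy of -27.9 kcal/mol in electronic energy between the minima at the two ends of the path at B3LYP-D3(BJ)/def2-SVP in the gas phase. The calculation has a reaction energy of -33.5 kcal/mol in electronic energy between the separate, relaxed molecules of the two sides at ωB97M-V/def2-TZVP//B3LYP-D3(BJ)/def2-SVP in the gas phase. The blind forecast of -22.0 kcal/mol for the reaction energy in electronic energy between the separate, relaxed molecules of the two sides at ωB97M-V/def2-TZVP//B3LYP-D3(BJ)/def2-SVP in the gas phase was 11.5 kcal/mol too high.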